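How high is the barrier to turning this amide about its carbon-nitrogen bond? We put the molecule on the board: `Clc1ccc(N2[C@@H]([CH2:2][N:6]([CH2:5]C2)[C:4]([CH:3](Br)Br)=[O:1])C(=O)NCc2cccs2)cc1Cl`. We read a piperazine ring in which N6 sits between C2 and C5, and N6 also holds the acyl carbon C4. What happens here is a turn about the carbon-nitrogen bond in a tertiary amide. C4 carries O1 and C3, and C3 bears two bromine atoms and one hydrogen, which makes the turning group a dibromoacetyl unit. The neural network potential OrbMol v2 supplied the energies and geometries. The ring carbon beside C2 holds a carboxamide that leads through a methylene to a thiophene, and the ring nitrogen across from N6 holds a dichlorophenyl group. The drawing leaves questions open. Which ring carbon keeps O1 company at each end of the turn? Which way does the carbonyl swing past the ring, and what happens to N6 as it passes? Does C4-N6 stretch at the top of the climb? Do the two ends sit level with each other? We begin at the ends. The side of O1 is held by C5 in the first minimum and by C2 in the second minimum. We follow the turn through its torsions. The dihedral angle O1-C4-N6-C2 moves from about -175° in the first minimum to 48° at the saddle point and to about 5° in the second minimum. In the first minimum the torsion O1-C4-N6-C5 is about -5°, at the transition state -73°, in the second minimum about 175°. Now we look at N6 itself. The angle sum at N6 reads about 330° in the transition state, against 360° in the first minimum and 359° in the second minimum. At the transition state both groups on N6 lean toward O1, one on each face of the carbonyl plane. We read the bonds at C4 next. C4-N6 is 1.36 Å in the first minimum, 1.43 Å in the transition state and 1.35 Å in the second minimum. C4-O1 is 1.21 Å in the first minimum, 1.20 Å in the transition state and 1.21 Å in the second minimum. The dibromomethyl side has its own part in this. C4-C3 turns as well on the way, and in the first minimum C4-C3 is 1.53 Å, at the saddle point 1.52 Å, in the second minimum 1.53 Å. We come to the energies and to where they stand. OrbMol v2 was built to copy ωB97M-V/def2-TZVPD. We fix the scale before we read it. Values are gas-phase electronic energy, counted from the starting form. The climb reaches a saddle point 15.3 kcal/mol above the start. A single starting conformer stands behind the barrier. The end lies at 0.4 kcal/mol against the start, which counts as level. Just one of the two ways over the top was computed.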